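On seeing the two structures, the forecaster thought of a shift of the methylamino nitrogen along the three-carbon chain. Let us put that on the board before we look at any number.

We draw the reactant, `[H]/N=[C:9](/[C:6]#[CH:2])[NH:7]C`, and the product, `C[NH:7][CH:2]=[C:6]=[C:9]=N`. N7 carries a methyl group and a hydrogen, and it is bonded to C9. C9 also bears the imino nitrogen and the ethynyl group, whose carbons are C6 and C2. In the product N7 stands on C2, and the chain from C2 through C6 and C9 to the terminal nitrogen is drawn with double bonds throughout. We read the changes off the drawing. N7-C2 forms. N7-C9 breaks. The drawn triple bond between C2 and C6 becomes a double bond, and the drawn single bond between C9 and C6 becomes a double bond as well. The reacting atoms N7, C9, C6 and C2 make a ring of four atoms at the saddle point.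

Now the reasoning from the structures alone. The forecaster reasoned that N7 would have to span C9 and C2 across C6, and that the alkyne would have to bend away from its linear shape. It reasoned that a shift of this kind should be electronically unfavourable, so the climb should be costly. The forecaster thought that the lone pair on N7 could ease things by attacking the alkyne terminus from within the molecule. It reasoned that the imino nitrogen on C9 could take up electron density as the link to N7 weakens. The forecaster judged that the cumulated product should lie above the conjugated reactant in energy, so the saddle point should come late. A late saddle point, in the forecaster's view, should have the new bond to C2 already short and the old bond to C9 stretched out.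

We turn to the calculation and begin with geometry. In the four-membered arrangement we find N7-C2 measuring 1.87 Å at the transition state, against N7-C2 measuring 1.36 Å at the product end of the path. On that distance, the blind forecast of 1.80 Å for N7-C2 at the transition state is 0.07 Å shorter than the calculated value and counts as a hit. The other nitrogen-carbon contact starts with N7-C9 measuring 1.38 Å at the reactant end of the path, and the optimised saddle point has N7-C9 measuring 1.55 Å at the transition state. The forecast of 2.05 Å for N7-C9 is 0.50 Å longer than the calculated value.

Next we ask how much bonding stands behind these distances. A word on definitions: the bond orders are of Wiberg's kind, in the IAO basis and the charges are IAO charges, at B3LYP-D3(BJ)/def2-SVP. The saddle point shows a bond order of 0.51 for N7-C2 at the transition state and a bond order of 0.85 for N7-C9. Along the carbon chain we read a bond order of 2.12 for C2-C6 and a bond order of 1.06 for C9-C6. Counted as progress, N7-C2 stands at 39% of its change in bond order, and N7-C9 stands at 27% of its change in bond order. On average the two forming and breaking bonds stand at 33% of their change in bond order. As to where the saddle point sits, the blind forecast that the transition state would be late does not hold: the saddle point is early. Along the path the bonds change in one stage.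

The charges deserve a glance while the picture is on the board. N7 carries a charge of -0.33 e on N7 at the reactant end of the path and a charge of -0.29 e on N7 at the transition state. For the alkyne terminus we write down a charge of -0.20 e on C2 at the reactant end of the path and a charge of -0.08 e on C2 at the transition state.

What remains is the energy, and we fix our convention once: energies are given in electronic energy at ωB97M-V/def2-TZVP//B3LYP-D3(BJ)/def2-SVP in the gas phase, unless something else is named, and a barrier is counted from the minimum at the reactant end of the path. Between the two ends of the path the calculation gives a reaction energy in electronic energy between the minima at the two ends of the path at ωB97M-V/def2-TZVP//B3LYP-D3(BJ)/def2-SVP in the gas phase that comes to 1.4 kcal/mol. For the height of the saddle point we have three functionals on one geometry. The geometry's own functional yields a 62.8 kcal/mol barrier in electronic energy above the minimum at the reactant end of the path at B3LYP-D3(BJ)/def2-SVP in the gas phase. A second functional puts the climb at a 64.3 kcal/mol barrier in electronic energy above the minimum at the reactant end of the path at M06-2X/def2-TZVP//B3LYP-D3(BJ)/def2-SVP in the gas phase. Our reference value is a 61.1 kcal/mol barrier in electronic energy above the minimum at the reactant end of the path at ωB97M-V/def2-TZVP//B3LYP-D3(BJ)/def2-SVP in the gas phase. Set against this number, the blind forecast of 50.0 kcal/mol for the barrier in electronic energy above the minimum at the reactant end of the path at ωB97M-V/def2-TZVP//B3LYP-D3(BJ)/def2-SVP in the gas phase lies 11.1 kcal/mol under the calculated value.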